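The bonds at stake, one to make and one to break, are drawn in `CO[C:3]([O:5][C@H:2](C1CCC1)[CH:4]=[CH2:1])=[CH2:7]>>CO[C:3](=[O:5])[CH2:7][CH2:1]/[CH:4]=[CH:2]/C1CCC1`: C7-C1 forms and O5-C2 breaks. The starting material is an allyl vinyl ether, with O5 as the bridge between two carbons. On one side of O5 sits C3, which carries a methoxy group and a double bond to the methylene end C7. On the other side sits C2, a stereocentre with one hydrogen and a cyclobutyl ring of four carbons. C2 is joined to C4, and C4 has a double bond to the methylene end C1. At the saddle point the six atoms C1, C4, C2, O5, C3 and C7 stand in a boat-shaped ring. The double bonds move along this chain: C3-O5 rises to a double bond, C7-C3 drops to a single bond, C2-C4 rises to a double bond and C4-C1 drops to a single bond. New in the product are a methyl ester at C3, with O5 as its carbonyl oxygen, and a run of two methylene groups, C7 and C1. The new double bond at C2 is drawn trans, and C2 has stopped being a stereocentre.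

A card (a summary in numbers, counted over reactions of one class) of this reaction's class rests on 42 reactions that we have computed ourselves; each is, as drawn, a Claisen-type [3,3]-sigmatropic rearrangement of an allyl vinyl or allyl aryl ether, sulfide or amine; these reactions all start from an allyl vinyl ether with a group on its oxygen-bearing allyl carbon and a methoxy or dimethylamino group on its oxygen-bearing vinyl carbon; where a reaction has more than one path, the card counts the one that passes through a boat-shaped saddle point and forms the new stereogenic double bond in the (E) form. Measured from the minimum at the reactant end of the path, every barrier here is an electronic energy at ωB97M-V/def2-TZVP//B3LYP-D3(BJ)/def2-SVP in the gas phase. Half of the card's barriers lie under 22.8 kcal/mol, half over it; the middle eight tenths reach from 18.3 kcal/mol to 24.9 kcal/mol. Tried on its own members, each left out in turn, the median of the others misses the calculated barrier by 2.0 kcal/mol on the mean; 60% of these estimates lie within two kcal/mol. For this reaction, left out of the count, the card says 22.8 kcal/mol. Calculated, this reaction's barrier is 24.9 kcal/mol. Against the card's middle eight tenths this barrier lies at the span's upper edge, within 0.1 kcal/mol of that end. 2.1 kcal/mol too low: so the estimate came out, a miss about as large as the card's mean error of 2.0 kcal/mol. At the saddle point, for C7-C1 the card's middle eight tenths run from 2.50 Å to 2.76 Å, the card's estimate is 2.60 Å, the calculated length 2.63 Å; for O5-C2 the card's middle eight tenths run from 1.86 Å to 1.93 Å, the card's estimate is 1.88 Å, the calculated length 1.90 Å.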